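We write up `C[O:10][c:9]1[cH:1]nc[nH:5]1>>C[O:10][C@@H:1]1N=C[NH+:5]=[C-:9]1` and call it the first reaction; beside it goes `CC1N[CH:11](C)[CH2:13][N:8]=[CH:2]1>>CC(N[CH2:11]C)[CH:2]=[N+:8]=[CH-:13]`, the second reaction. Between the methoxy shift on the imidazole ring and the hydrogen shift that opens the six-membered cyclic imine, how close do the two barriers lie in electronic energy, and which of them is the higher in the final free energy?

We begin with the first reaction and read it atom by atom. The starting molecule is `C[O:10][c:9]1[cH:1]nc[nH:5]1`. It is an imidazole: a ring of five atoms, two of them nitrogen and three carbon. It carries one substituent, a methoxy group. The oxygen of that group is O10, and it is bonded to the ring carbon C9. On one side of C9 we find N5, the ring nitrogen that bears a hydrogen; on the other side we find C1, a ring carbon with one hydrogen of its own. The remaining two ring atoms, the bare nitrogen next to C1 and the carbon between the two nitrogens, go unlabelled, and the methyl group on O10 does too.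

Two bonds are at stake. O10-C9 breaks and O10-C1 forms. The methoxy group steps from one ring carbon to its neighbour, and the methyl group travels along on the oxygen untouched. The product is `C[O:10][C@@H:1]1N=C[NH+:5]=[C-:9]1`. In it C1 holds four single bonds, to O10, to its hydrogen, to C9 and to the unlabelled nitrogen, and it is drawn as a stereocentre. C9 is left with two neighbours and is drawn with a formal negative charge, while N5, still bearing its hydrogen, is drawn with a formal positive charge and a double bond to C9. The ring is still a ring of five, and all six bonds to hydrogen of the starting molecule are there at the end, each on the atom where it began. At the saddle point three of the four named atoms, O10, C9 and C1, make up a ring, and N5 stands outside it.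

Now we turn to the second reaction. Its starting molecule is `CC1N[CH:11](C)[CH2:13][N:8]=[CH:2]1`. We see a ring of six atoms, four carbon and two nitrogen, and two methyl groups on ring carbons. One nitrogen is an amine nitrogen with a hydrogen, and it has no label. The other is N8, the imine nitrogen, drawn with a double bond to C2. On its other side N8 is singly bonded to C13, a methylene carbon, and one of the two hydrogens of C13 is H13. C13 is joined to C11, which bears a methyl group and one hydrogen and is bonded to the amine nitrogen.

Here we mark three bonds. C13-H13 breaks, C11-C13 breaks, and C11-H13 forms. H13 goes from C13 to the neighbouring carbon C11, and the bond between these two carbons is given up in the same step, which opens the ring. C13-N8 rises to a double bond. The product is `CC(N[CH2:11]C)[CH:2]=[N+:8]=[CH-:13]`, an open chain. C11, now with two hydrogens and its methyl group, is the inner carbon of an ethyl group on the amine nitrogen. At the other end C13 keeps one hydrogen and one neighbour, N8, and is drawn with a formal negative charge; N8 is drawn with a formal positive charge and with double bonds to both C13 and C2. At the saddle point three of the five named atoms, C11, C13 and H13, make up a ring, and N8 and C2 stand outside it.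

Side by side, the drawings share several features. In each a group hops from one carbon to the carbon next to it, in each the carbon left behind ends with a formal negative charge beside a nitrogen with a formal positive charge, and in each all atoms of the start are there at the end. They part in what migrates, a methoxy oxygen in one and a hydrogen in the other, and in what becomes of the ring: the ring of five stays closed, the ring of six is cut open. On the point of what migrates, one or more of the bonds that form or break in the second reaction end at a hydrogen atom, in the first reaction none does; both start from one molecule and end as one.

Each barrier is counted from the minimum at the reactant end of the path; all stand at ωB97M-V/def2-TZVP on geometries from B3LYP-D3(BJ)/def2-SVP in the gas phase. A frequency calculation at B3LYP-D3(BJ)/def2-SVP gives the zero-point and thermal terms; the temperature is 298.15 K. The first reaction's barrier in kcal/mol: electronic energy 82.0; with zero-point energy 79.9; enthalpy 79.8; free energy (harmonic, 1 atm) 80.0; free energy (low modes after Grimme, 1 M) 80.0. For the second reaction, in kcal/mol: 82.8 in electronic energy, 77.9 with zero-point energy, 78.2 as an enthalpy, 77.3 as a free energy (harmonic, 1 atm), 77.5 as a free energy (low modes after Grimme, 1 M). Moving the standard state from 1 atm to 1 M leaves both free-energy barriers as they are: in each reaction one species goes in and one saddle point comes out. Apart from the standard state, the last step moves the first reaction's barrier by 0.0 and the second's by +0.2 kcal/mol: the low modes' treatment after Grimme.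

Among its own kin, shifts of a heavy atom through a ring of three, the methoxy migration has company: -2.1 kcal/mol is the first reaction's zero-point step; the 665 reactions from one molecule with no hydrogen among the atoms whose bonds form or break, whose changing bonds close a ring of three, have a median of -1.8, with the first tenth at -2.6 and the last at -1.0 kcal/mol: it lies between the two tenths. The carbon-to-carbon hop of H13 has a family too: -4.9 kcal/mol is the second reaction's zero-point step; the 830 reactions from one molecule, where a hydrogen goes from carbon to carbon, have a median of -3.7, with the first tenth at -5.2 and the last at -2.7 kcal/mol: it lies between the two tenths. Setting methoxy shift beside ring opening, adding zero-point energy moves the second reaction's barrier by -4.9 and the first reaction's by -2.1 kcal/mol: the second reaction's step is the lower by 2.8 kcal/mol. Counting bonds to hydrogen off the drawings gives six for the methoxyimidazole and twelve for the cyclic imine, and above 2,500 cm-1 the first reaction has six modes in the reactant and six at the saddle point, the second twelve and eleven; in both the first count equals the number of bonds to hydrogen atoms. With C13-H13 the bond that breaks and C11-H13 the bond that forms, the modes above 2,500 cm-1 move the first reaction's barrier by -0.1 and the second's by -4.0 kcal/mol: the second reaction's part is the lower by 3.9 kcal/mol; all other modes together move the first's by -2.0 and the second's by -0.9 kcal/mol. Across pairs built like ours, one with a migrating hydrogen and one with a migrating methoxy group, the zero-point step is the lower where a hydrogen is among the atoms whose bonds form or break, as in 79 of 100 pairs of this kind. The modes above 2,500 cm-1 are the stretches of the bonds to hydrogen; in the second reaction the hydrogen whose bond breaks has no such stretch at the saddle point, and that stretch's zero-point energy comes off the barrier. Back at the question we opened with, methoxy shift beside ring opening: in electronic energy the two barriers lie within 1.0 kcal/mol of each other; in free energy (low modes after Grimme, 1 M) the first reaction's is the higher by 2.5 kcal/mol.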